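`CCC/[C:5](C)=[S+:7]/[O-:4].c1cncc([C:3]#[CH:6])c1`

Look first at what sits on the reacting atoms. In the first molecule, C5 carries a methyl group and a propyl chain and is double-bonded to S7, and S7 carries O4, with a positive charge drawn on sulfur and a negative one on oxygen. In the second molecule, C3 carries a pyridine ring, while C6 is the open end of the triple bond and has only its hydrogen. The reaction as drawn is `CCC/[C:5](C)=[S+:7]/[O-:4].c1cncc([C:3]#[CH:6])c1>>CCC[C@@:5]1(C)[S:7][O:4][C:3](c2cccnc2)=[CH:6]1`. As drawn, from left to right, this step is a 1,3-dipolar cycloaddition of a sulfine (a thiocarbonyl oxide) to an alkyne.

Two new bonds form, C5-C6 and O4-C3, and the reacting atoms make a ring of five atoms at the transition state. C5-S7 drops to a single bond. The product is a five-membered ring holding C5, S7, O4, C3 and C6, with a double bond joining C3 and C6.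

From these structures the forecaster pictured both new bonds closing in a single transition state. It expected the two carbon groups on C5 to add some cost to the climb. The pyridine ring on C3 should help the two partners match up. The forecaster reasoned that an alkyne would be a poorer partner because its stiff pi system would have to bend. For the whole step, the forecaster reasoned that two strong sigma bonds would replace the alkyne pi bond and the carbon-sulfur pi bond. It also expected the new double bond to benefit from conjugation with the pyridine ring. The forecaster judged that the entropy penalty would stay out of an electronic energy, so the step should run downhill.

Now to the height of the climb. Energies are given in electronic energy at ωB97M-V/def2-TZVP//B3LYP-D3(BJ)/def2-SVP in the gas phase, unless something else is named, and a barrier is counted from the separated molecules. For the saddle point the calculation finds a barrier of 24.1 kcal/mol in electronic energy above the separated molecules at ωB97M-V/def2-TZVP//B3LYP-D3(BJ)/def2-SVP in the gas phase. The blind forecast of 13.0 kcal/mol for the barrier in electronic energy above the separated molecules at ωB97M-V/def2-TZVP//B3LYP-D3(BJ)/def2-SVP in the gas phase was 11.1 kcal/mol too low.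

From this starting figure I go through the kinds of energy one at a time, and all of them describe one and the same saddle point. Next comes a barrier of 24.8 kcal/mol in electronic energy with zero-point energy above the separated molecules at ωB97M-V/def2-TZVP//B3LYP-D3(BJ)/def2-SVP in the gas phase. After that stands a barrier of 24.4 kcal/mol in enthalpy above the separated molecules at ωB97M-V/def2-TZVP//B3LYP-D3(BJ)/def2-SVP in the gas phase.

The next quantity is the one that governs how fast a step goes at a given temperature, the full cost of reaching the saddle point once the motions of the molecules are counted in. The plain harmonic treatment gives a barrier of 37.4 kcal/mol in free energy (harmonic, 1 atm) above the separated molecules at ωB97M-V/def2-TZVP//B3LYP-D3(BJ)/def2-SVP in the gas phase. Going from electronic energy to free energy (harmonic, 1 atm) at B3LYP-D3(BJ)/def2-SVP in the gas phase raises the barrier, counted from the separated molecules, by 13.3 kcal/mol. With the low modes handled the other way, the figure is a barrier of 38.8 kcal/mol in free energy (low modes after Grimme, 1 atm) above the separated molecules at ωB97M-V/def2-TZVP//B3LYP-D3(BJ)/def2-SVP in the gas phase. Going from electronic energy to free energy (low modes after Grimme, 1 atm) at B3LYP-D3(BJ)/def2-SVP in the gas phase raises the barrier, counted from the separated molecules, by 14.6 kcal/mol. The standard state is the last choice to make. On that footing the calculation has a barrier of 36.9 kcal/mol in free energy (low modes after Grimme, 1 M) above the separated molecules at ωB97M-V/def2-TZVP//B3LYP-D3(BJ)/def2-SVP in the gas phase. The harmonic counterpart is a barrier of 35.5 kcal/mol in free energy (harmonic, 1 M) above the separated molecules at ωB97M-V/def2-TZVP//B3LYP-D3(BJ)/def2-SVP in the gas phase.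

That leaves the question of where the step leads. The path ends with a -41.8 kcal/mol reaction energy in electronic energy between the minima at the two ends of the path at ωB97M-V/def2-TZVP//B3LYP-D3(BJ)/def2-SVP in the gas phase. The same path has a -49.9 kcal/mol reaction energy in electronic energy between the minima at the two ends of the path at B3LYP-D3(BJ)/def2-SVP in the gas phase. The two sides show a -48.8 kcal/mol reaction energy in electronic energy between the separate, relaxed molecules of the two sides at ωB97M-V/def2-TZVP//B3LYP-D3(BJ)/def2-SVP in the gas phase. The blind forecast of -38.0 kcal/mol for the reaction energy in electronic energy between the separate, relaxed molecules of the two sides at ωB97M-V/def2-TZVP//B3LYP-D3(BJ)/def2-SVP in the gas phase was 10.8 kcal/mol too high.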